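`Clc1ccc([CH2:3][C:8]Cl)cc1`

Which alkene comes with the smaller barrier when H3 moves from C3 to C8 in `Clc1ccc([CH2:3][C:8]Cl)cc1`, the E-alkene or the Z-alkene?

Start with what you can read off the drawing. A benzene ring carries a chlorine on one carbon and, opposite it, a short side chain. C3 is the chain carbon bonded to the ring, and it carries two hydrogens, one of them H3. C8, at the end of the chain, has only two bonds as drawn: one to C3 and one to a chlorine. What does C8 lack? A further bond, and H3 stands on the neighbouring carbon.

You can draw this shift in two ways. One way ends in the E-alkene, `Clc1ccc([CH2:3][C:8]Cl)cc1>>Clc1ccc(/[CH:3]=[CH:8]/Cl)cc1`, and the other ends in the Z-alkene, `Clc1ccc([CH2:3][C:8][Cl:9])cc1>>Clc1ccc(/[CH:3]=[CH:8]\[Cl:9])cc1`. Which bonds change? On both paths, H3-C8 forms, H3-C3 breaks and C3-C8 rises to a double bond, all in the same step. What separates the paths, then? The ring on C3 and the chlorine on C8 end up on opposite sides of the double bond in the E-alkene and on the same side in the Z-alkene.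

Three questions now stand open. Where is H3 at each transition state? How high is each barrier? And where do the two transition states differ?

Before you look at the saddle points, a word on terms: bond orders are Wiberg bond orders in the IAO basis and charges are IAO charges, at B3LYP-D3(BJ)/def2-SVP.

Take the E-alkene path first. H3 stands between the two carbons, with 1.35 Å for H3-C8 and 1.29 Å for H3-C3 at the E-alkene transition state. Where does that place the saddle point along the path? The E-alkene transition state is central. And the Z-alkene path? Here the calculation finds 1.40 Å for H3-C8 and 1.26 Å for H3-C3 at the Z-alkene transition state, and the Z-alkene transition state is early.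

Now for the energies. Here the level is ωB97M-V/def2-TZVP//B3LYP-D3(BJ)/def2-SVP in the gas phase, energies are told in electronic energy and a barrier is measured from the reactant at its lowest located minimum, save where something else is named. Both paths leave from the same structure, `Cl[C]Cc1ccc(Cl)cc1`. How high is each barrier? Going from the Z-alkene path to the E-alkene path lowers the barrier in electronic energy above the reactant at its lowest located minimum at ωB97M-V/def2-TZVP//B3LYP-D3(BJ)/def2-SVP in the gas phase by 2.1 kcal/mol, from 10.1 kcal/mol to 8.0 kcal/mol. With those two barriers in hand, the E-alkene path is favoured over the Z-alkene path, of the paths computed.

What about the two products? The reaction energy in electronic energy between the reactant and the product, each at its lowest located minimum at ωB97M-V/def2-TZVP//B3LYP-D3(BJ)/def2-SVP in the gas phase on the Z-alkene path, -59.3 kcal/mol, and that on the E-alkene path, -60.0 kcal/mol, are about the same.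

Return now to the transition states, and take them one question at a time. Where do they match? The two paths are about the same in the H3-C3 distance and the charge on H3, all at the transition state. Where do they part? Look at the forming bond: H3-C8 at the E-alkene transition state, 1.35 Å, is shorter than that bond at the Z-alkene transition state, 1.40 Å. How does the charge lie on the two carbons? On the carbon that gives up H3, the charge on C3 at the Z-alkene transition state, -0.16 e, is more negative than that at the E-alkene transition state, -0.13 e. On the carbon that takes up H3, the charge on C8 at the E-alkene transition state, -0.29 e, is more negative than that at the Z-alkene transition state, -0.26 e.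

One more pair of barriers remains for you to read beside the first: the barrier in electronic energy above the reactant at its lowest located minimum at B3LYP-D3(BJ)/def2-SVP in the gas phase on the Z-alkene path, 9.5 kcal/mol, is higher than that on the E-alkene path, 8.4 kcal/mol.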